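Start from what is drawn and take nothing else on trust: `O[CH:11]=[O:2].C=[CH:5][O:9]N>>C=[CH:5][O:2][CH:11](O)[O:9]N` is the first reaction, and `CC(C)[N:3]=[C:10]=O.O=[CH2:6]>>CC(C)[NH:3][C:10](=O)[CH:6]=O` is the second reaction. Which of them has the higher barrier, formic acid adding across the vinyl carbon-oxygen bond of vinyloxyamine or formaldehyde adding its carbon-hydrogen bond across isopropyl isocyanate, and is it the same one in electronic energy and in free energy?

Begin with formic acid, `O[CH:11]=[O:2]`. It bears a hydroxyl group and a hydrogen on C11, and C11 is doubly bonded to O2. Its partner, vinyloxyamine, `C=[CH:5][O:9]N`, has a vinyl group on O9: C5 is the vinyl carbon that holds the oxygen, with a methylene end beyond it, and O9 in turn carries an amino group. The product is `C=[CH:5][O:2][CH:11](O)[O:9]N`. Go through it atom by atom and check each claim against the labels. The O9-C11 bond forms. The C5-O2 bond forms. The C5-O9 bond breaks. C11-O2 drops to a single bond. The tally is two bonds formed, one broken and one double bond reduced in order. The carbonyl group of the acid is gone, and in its place C11 carries four single bonds: to its old hydrogen, its old hydroxyl group, O2 and O9. The vinyl group now stands on O2 with its carbon-carbon double bond intact, and the amino group is still bonded to O9. At the transition state the reacting atoms C5, O9, C11 and O2 form a ring of four atoms.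

Now the isocyanate, `CC(C)[N:3]=[C:10]=O`. Its nitrogen, N3, bears an isopropyl group and is doubly bonded to C10, and C10 is doubly bonded to an oxygen as well. Its partner, formaldehyde, `O=[CH2:6]`, has one hydrogen that moves: H6, on the carbonyl carbon C6. The product is `CC(C)[NH:3][C:10](=O)[CH:6]=O`. The same check applies here. The C10-C6 bond forms, a new carbon-carbon link. The N3-H6 bond forms. The C6-H6 bond breaks. N3-C10 drops to a single bond. Again the tally is two bonds formed, one broken and one double bond reduced in order. N3 now holds the isopropyl group, the former H6 and C10, which makes it an amide nitrogen. C10 keeps its double bond to oxygen and is the amide carbonyl carbon. C6 keeps its own oxygen and its remaining hydrogen, and stands as an aldehyde group on C10. At the transition state the reacting atoms N3, C10, C6 and H6 form a ring of four atoms.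

Lay the two drawings side by side. In both, a double bond takes up the two fragments of a broken single bond, one fragment on each of its atoms, and in both the reacting atoms close a ring of four. The differences are several. The first reaction makes two carbon-oxygen bonds and breaks one, and its ring holds two carbons and two oxygens. The second reaction makes a carbon-carbon bond and a nitrogen-hydrogen bond, and its ring holds two carbons, a nitrogen and a hydrogen. The substituents differ as well: an amino group on oxygen in one drawing, an isopropyl group on nitrogen in the other. Checked atom by atom, one or more of the bonds that form or break in the second reaction end at a hydrogen atom, in the first reaction none does; both start from two molecules and end as one; the two are paired because their electronic barriers lie within 5.0 kcal/mol, their heavy atoms within three, they share no molecule and are not of one class.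

The level is ωB97M-V/def2-TZVP on geometries from B3LYP-D3(BJ)/def2-SVP in the gas phase throughout; each barrier is counted from the separated molecules. A frequency calculation at B3LYP-D3(BJ)/def2-SVP gives the zero-point and thermal terms; the temperature is 298.15 K.

For the first reaction, in kcal/mol: 64.3 in electronic energy, 64.5 with zero-point energy, 63.6 as an enthalpy, 77.2 as a free energy (harmonic, 1 atm), 75.1 as a free energy (low modes after Grimme, 1 M). From electronic energy to free energy, the second reaction's barrier in kcal/mol reads 67.0 (electronic energy), 64.8 (zero-point energy added), 64.3 (enthalpy), 74.8 (free energy, harmonic, 1 atm), 73.4 (free energy, low modes after Grimme, 1 M).

At 298.15 K a move of the standard state from 1 atm to 1 M takes 1.9 kcal/mol (RT ln 24.46) off both free-energy barriers: two molecules become one saddle point in each reaction. What is left of the last step once the standard state is set aside, -0.2 in the first reaction and +0.5 kcal/mol in the second, is the low modes' treatment after Grimme.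

In electronic energy the second reaction's barrier is the higher by 2.7 kcal/mol; in free energy (low modes after Grimme, 1 M) the first reaction's is, by 1.7 kcal/mol: the order has turned round. Step by step, the first reaction's barrier less the second's changes by +2.4 with zero-point energy, by -0.4 on the way to enthalpy, by +3.1 on the way to free energy and by -0.7 kcal/mol in the last step; a plus raises the first reaction's barrier against the second's. No other step moves the gap as far as the step to free energy does; among pairs of this kind (a hydrogen at the changing bonds in one reaction alone; both from two molecules to one) chosen as this one is, computed alike, in which one step leads at all, it is that step in 42 of every 100; the parts of the step to free energy and of the last step have opposite signs. Going from enthalpy to free energy (harmonic, 1 atm) moves the first reaction's barrier by +13.6 and the second reaction's by +10.5 kcal/mol: the first reaction's step is the higher by 3.1 kcal/mol. The first reaction's step from enthalpy to free energy (harmonic, 1 atm), +13.6 kcal/mol, by its parts: +10.6 from translation, +5.2 from rotation, -2.2 kcal/mol from vibrations. Of the second reaction's step of +10.5 kcal/mol from enthalpy to free energy (harmonic, 1 atm), translation gives +10.5, rotation +4.1, the vibrations -4.1 kcal/mol. The gap between the two steps comes from the vibrations, 1.9 kcal/mol, and, the same way, from the motion of whole molecules (translation and rotation), 1.2 kcal/mol; in 17 of 100 pairs of this kind in which this step leads the larger of the two differences comes from the vibrations. In this pair, as in 67 of 100 of its kind, the lower zero-point step is that of the reaction with a hydrogen among the atoms whose bonds form or break; here every pair of the kind is counted, whichever step leads, and only the two zero-point steps are compared.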